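Faced with `c1(cccc(c1)[N+]([O-])=O)CN1C(N(C([C:6]1=[CH2:3])=O)CC(O)=O)=O.[N:9]([CH2:4])(C)C>>C1(N([C:6](C(N1CC(O)=O)=O)[CH2:3][CH2:4][N:9](C)C)Cc1cccc([N+]([O-])=O)c1)=O`, the forecaster thought first of the attacking radical and the nitrogen beside it. What happens here is an addition of a carbon radical to the methylene carbon of an alkene that bears a carbonyl group. What can be read off the drawing alone? C4 is the radical carbon of the dimethylaminomethyl radical, and N9 carries C4 and two methyl groups. C3 is the methylene carbon of the substrate, doubly bonded to the ring carbon C6. In the product C3-C4 forms, C3-C6 drops to a single bond, and the unpaired electron is drawn on C6.

What would make this pair react? The forecaster reasoned that the lone pair on N9 would make the radical strongly nucleophilic. It expected the carbonyl group on C6 to make the alkene a good partner for such a radical. The forecaster argued that the new radical at C6 would be stabilised by the carbonyl group and the ring nitrogen on that centre. Attack at the methylene end should then be clearly exothermic, with favourable polarity. The forecaster concluded that these two features should give an early transition state and a small intrinsic barrier. The forming C3-C4 bond should be long at such a transition state. The forecaster assumed that the partners would give up some weak contacts as the radical reoriented over the methylene, and that this cost would add to the barrier. It also expected the stabilisation of the radical itself to keep the barrier from vanishing.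

Two things have to be known to test this: the height of the barrier and the length of the forming bond. Values are gas-phase electronic energy, counted from the complex of both partners. The energies and structures were obtained with a neural network potential, OrbMol v2.

How large is the barrier, then? The calculation arrives at a 1.2 kcal/mol barrier. The blind guess of 4.5 kcal/mol for the barrier turned out 3.3 kcal/mol too high. And what does the step release overall? The answer is a -27.0 kcal/mol reaction energy from the first minimum to the last. The barrier counts from one arrangement and conformer of the partners, and a lower one is not ruled out.

Now the geometry, beginning with the double bond of the substrate. The optimised structures have C3-C6 at 1.32 Å in the path's first minimum, C3-C6 measuring 1.34 Å in the transition structure and C3-C6 measuring 1.48 Å at the product end. What about the bond between the nitrogen and the radical carbon? Here the same three structures have N9-C4 of length 1.37 Å at the path's reactant end, N9-C4 measuring 1.36 Å in the transition state and N9-C4 measuring 1.44 Å at the end of the path.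

That leaves the new bond itself, the one length the whole argument turned on. For this bond the calculation returns C3-C4 of length 1.56 Å at the end of the path and C3-C4 measuring 2.57 Å at the saddle point. The forecast of 2.37 Å for C3-C4 turned out 0.20 Å too short. The potential was fitted to ωB97M-V with def2-TZVPD.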